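The trifluoromethyl member is drawn as `Fc1ccc([C:4]#[N+:9][O-:1])cc1.C/[CH:3]=[CH:2]/C(F)(F)F>>C[C@H:3]1[O:1][N:9]=[C:4](c2ccc(F)cc2)[C@@H:2]1C(F)(F)F`, and the methyl member as `Fc1ccc([C:4]#[N+:9][O-:1])cc1.C/[CH:2]=[CH:3]/C>>C[C@@H:2]1[C:4](c2ccc(F)cc2)=[N:9][O:1][C@H:3]1C`.

The pair shown is made of two reactions of a single class: each time, from left to right as drawn, a 1,3-dipolar cycloaddition of a nitrile oxide to an alkene.

One group separates the two structures: the trifluoromethyl member has a trifluoromethyl group on C2 where the methyl member has a methyl group. Each left-hand side holds two molecules. One is the same nitrile oxide in both members, the chain C4, N9, O1, with C4 bonded to a benzene ring that carries a fluorine atom opposite to it. The other is an alkene with the double bond C2-C3 and a methyl group on C3. Each right-hand side holds one molecule, built around a ring of five atoms: O1, N9, C4, C2 and C3.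

The changes of bonding are the same in both members. C4-C2 forms and O1-C3 forms, and these two new bonds close the ring. C2-C3, a double bond on the left-hand side, drops to a single bond. C4-N9 is a triple bond on the left-hand side and a double bond on the right-hand side. The formal positive charge on N9 and the formal negative charge on O1 are gone from the right-hand side.

The changed group stands directly on C2, an atom whose bonds change, on both sides of each reaction. On the left-hand side, that carbon belongs to the double bond. On the right-hand side, it is a ring carbon bonded to both C4 and C3.

The four numbers rest on the structures optimised at B3LYP-D3(BJ)/def2-SVP; right-hand side less left-hand side, taken between the separate, relaxed molecules of the two sides: that is either member's reaction energy; which member has the lower, that is the more negative, reaction energy is said only for differences above 1.0 kcal/mol; the four reaction energies are electronic energies, computed for the gas phase.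

At B3LYP-D3(BJ)/def2-SVP, -44.4 kcal/mol is computed as the reaction energy of the trifluoromethyl member, -44.3 kcal/mol as that of the methyl member: too close to call, the difference being 0.1 kcal/mol.

The trifluoromethyl member has a reaction energy of -49.8 kcal/mol at ωB97M-V/def2-TZVP, the methyl member one of -51.1 kcal/mol: the methyl member is lower in reaction energy by 1.3 kcal/mol.

On paper, the methyl member's reaction forwards and the trifluoromethyl member's backwards add up to an exchange, whose energy is the methyl member's reaction energy less the trifluoromethyl member's.

The shifts from B3LYP-D3(BJ)/def2-SVP to ωB97M-V/def2-TZVP are -5.4 kcal/mol (the trifluoromethyl member) and -6.8 kcal/mol (the methyl member); the difference reads +0.1 kcal/mol at B3LYP-D3(BJ)/def2-SVP and -1.3 kcal/mol at ωB97M-V/def2-TZVP and so changes by 1.4 kcal/mol.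

For 865 counted pairs from 961 reactions of the class, a pair's difference changes by a median of 0.5 kcal/mol, against 7.1 kcal/mol for a reaction energy alone, both as sizes; in eight pairs out of ten the change is 1.1 kcal/mol or less; a lower member is named at B3LYP-D3(BJ)/def2-SVP in 624 pairs; at ωB97M-V/def2-TZVP that member stays lower in 542, gives way in none, and the call is too close in 82; this pair is one of the pairs counted for the class.

If a further pair from the class is to be judged, the difference at ωB97M-V/def2-TZVP can be put equal to the one at B3LYP-D3(BJ)/def2-SVP, a rule that is off by 1.1 kcal/mol or less eight times out of ten; of the 624 ranked pairs the ranking survives in 542; a difference changes by 0.5 kcal/mol in the median, a reaction energy on its own shifts by 7.1 kcal/mol: at least twice as much; agreement between the two settings is counted; the accuracy of either level is a separate matter.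

In this pair the difference changes by 1.4 kcal/mol, outside the rule's 1.1 kcal/mol; at B3LYP-D3(BJ)/def2-SVP no lower member can be named, while at ωB97M-V/def2-TZVP the methyl member lies lower.

How often such an estimate holds was counted on some computed cases of the class; for further cases it may hold less often.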